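`CCC(C)(C)[C@@:9]1([Cl:3])[N:2]=[N:7]1>>CCC(C)(C)[C:9][Cl:3].[N:2]#[N:7]`

`CN(C)C(=O)C(C)(C)[C@:9]1([Cl:3])[N:2]=[N:7]1>>CN(C)C(=O)C(C)(C)[C:9][Cl:3].[N:2]#[N:7]`

The two reactions drawn here belong to one class: read from left to right, each is a loss of dinitrogen from a diazirine to a carbene.

Swap one group and the ethyl member becomes the dimethylcarbamoyl member. The ethyl member carries a two-carbon chain at that position, and the dimethylcarbamoyl member carries a carbonyl carbon bonded to oxygen and to a nitrogen with two methyl groups. The rest of the two drawings is identical. Each starting material has a three-membered ring made of C9, N2 and N7, with a double bond between the two nitrogens. C9 is the ring carbon, and outside the ring it holds the chlorine Cl3 and a neighbouring carbon that has no hydrogen. That neighbouring carbon bears two methyl groups and the changed group. The changed group therefore sits two bonds away from C9, on an atom outside the ring that loses no bond as drawn. In both members two bonds break, C9-N2 and C9-N7, and no new bond forms between separate atoms. N2-N7, drawn double in the ring, is drawn triple in the product. Each reaction gives two products: dinitrogen, made of N2 and N7, and a carbene at C9, which holds Cl3 and the neighbouring carbon with its groups as they were.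

One set of geometries, from B3LYP-D3(BJ)/def2-SVP, serves both kinds of energy, and the harmonic frequencies come from there too; no lower barrier is named where the two lie within 1.0 kcal/mol; a barrier means, for both members, the height above the reactant at its lowest located minimum; the level and the medium stay the same throughout: B3LYP-D3(BJ)/def2-SVP, in the gas phase; a free energy here means 298.15 K and an ideal gas at 1 atm for every molecule.

The ethyl member's barrier stands at 35.8 kcal/mol and the dimethylcarbamoyl member's at 35.1 kcal/mol in electronic energy; with 0.7 kcal/mol between the two, the barriers are too close to call.

The ethyl member comes to a barrier of 33.3 kcal/mol in free energy, the dimethylcarbamoyl member to one of 32.0 kcal/mol, a gap of 1.3 kcal/mol with the dimethylcarbamoyl member as the lower.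

Between electronic energy and free energy the two barriers move by -2.5 kcal/mol (the ethyl member) and -3.1 kcal/mol (the dimethylcarbamoyl member): the gap (the dimethylcarbamoyl member's barrier less the ethyl member's) goes from -0.7 kcal/mol to -1.3 kcal/mol and so moves by 0.6 kcal/mol.

With 102 pairs of 78 reactions of this class counted, 2.3 kcal/mol is the median size of a barrier's move and 0.5 kcal/mol that of a gap's; eight of ten gaps move by 1.2 kcal/mol or less; the order that is called in electronic energy, in 60 pairs, stands in free energy in 50, is turned round in none and is too close to call in 10; this pair is among those counted.

As for a further pair of this class, the estimate of the gap in free energy is the gap in electronic energy, to within 1.2 kcal/mol in eight cases of ten; against a gap's 0.5 kcal/mol, a barrier's own median move is 2.3 kcal/mol: twice as much or more; the 1.2 kcal/mol comes from the spread of the gaps' moves and says nothing of the error of the harmonic treatment.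

For this pair the gap's move is 0.6 kcal/mol: within the 1.2 kcal/mol that covers eight cases of ten; the order of the two is too close to call in electronic energy and called in free energy, with the dimethylcarbamoyl member the lower.

How often such an estimate holds was counted on some computed cases of the class; for further cases it may hold less often.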